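The forecaster could see the drawn structures, the bonds that change, the method and the medium; it could see no energy, no length and no bond order. The starting molecule is `C/N=C(\O)CNC`, written with labels as `C/[N:7]=[C:1](\O)C[NH:9][CH3:3]`. In it N7 bears one methyl group and is doubly bonded to C1. C1 also carries a hydroxyl group and a methylene group, and that methylene group leads on to N9. N9 bears one hydrogen and the methyl carbon C3. The product is `C[N:7]([C@:1]1(O)C[NH:9]1)[CH3:3]`. There N9 has joined C1, so a ring of three atoms is closed from C1, the methylene carbon and N9. N7 now carries two methyl groups and stands outside that ring. Read off the two drawings, N9-C1 forms, C3-N7 forms, C3-N9 breaks, and C1-N7 drops to a single bond. The reacting atoms N9, C3, N7 and C1 make up a ring of four atoms at the transition state.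

The forecaster pictured the three changes as happening in a single event. It reasoned that N9 would attack C1 as a nucleophile, and that the electrons pushed onto N7 would take up the methyl group released by N9. The methyl transfer was thought to be a substitution at a saturated carbon between two nitrogen atoms. Such a substitution should want the two nitrogens and C3 on a nearly straight line. The forecaster argued that the short chain joining the two nitrogens would enforce a bent arrangement. It reasoned that N9 would have to swing onto C1 at a poor angle to close the small ring. The hydroxyl group on C1 was thought to donate into the double bond, and the forecaster judged that this would make C1 a poorer partner for N9. The forecaster expected the product to lie above the reactant in energy. It inferred that the transition state should look like the product, with the ring bond already advanced and the methyl group mostly handed over. From the bent substitution, the awkward ring closure and the expected energy cost of the product, the forecaster concluded that the barrier should be very large. For the geometry it guessed a stretched C3-N9 and a somewhat shorter N9-C1.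

The geometry of the saddle point comes before any energy. For the ring-closing contact the optimised structure has N9-C1 at 2.45 Å at the transition state, against N9-C1 at 1.44 Å at the product end of the path. The blind forecast of 1.95 Å for N9-C1 at the transition state was 0.50 Å too short. The bond that releases the methyl group starts with C3-N9 at 1.46 Å at the reactant end of the path, and the saddle point shows C3-N9 at 2.28 Å at the transition state. On this second distance, the forecast of 2.05 Å for C3-N9 was 0.23 Å too short. The other contact of the methyl carbon is found as C3-N7 at 1.96 Å.

How far each bond has changed is a matter of bond orders, and a convention is needed: by bond order is meant the Wiberg bond order in the IAO basis, by charge the IAO charge, at B3LYP-D3(BJ)/def2-SVP. For the methyl transfer, C3-N9 has covered 56% of the way to its product bond order at the transition state, and C3-N7 has covered 47% of the way to its product bond order. For the ring closure, N9-C1 has covered 2% of the way to its product bond order. The motion along the reaction coordinate belongs to a single imaginary frequency of 498i cm-1. Within that mode, of the stretching of the three forming and breaking bonds in the imaginary mode, C3-N7 makes up 66%, and of the stretching of the three forming and breaking bonds in the imaginary mode, N9-C1 makes up 0%. The charge on the departing nitrogen goes from -0.39 e on N9 at the reactant end of the path to -0.63 e on N9 at the transition state. Over the whole set of bonds, on average the three forming and breaking bonds stand at 35% of their change in bond order. As to where the saddle point lies along the path, the blind forecast that the transition state would be late does not hold: this is an early transition state.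

The energies remain, and they need their frame: barriers are counted from the minimum at the reactant end of the path; unless something else is named they are given in electronic energy, in the gas phase, at ωB97M-V/def2-TZVP//B3LYP-D3(BJ)/def2-SVP. Between the two minima the calculation finds a reaction energy in electronic energy between the minima at the two ends of the path at ωB97M-V/def2-TZVP//B3LYP-D3(BJ)/def2-SVP in the gas phase that comes to 18.5 kcal/mol. The climb to the saddle point is a barrier in electronic energy above the minimum at the reactant end of the path at ωB97M-V/def2-TZVP//B3LYP-D3(BJ)/def2-SVP in the gas phase that comes to 91.1 kcal/mol. The blind forecast of 65.0 kcal/mol for the barrier in electronic energy above the minimum at the reactant end of the path at ωB97M-V/def2-TZVP//B3LYP-D3(BJ)/def2-SVP in the gas phase was 26.1 kcal/mol too low.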